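Question: what happens to the bonds, and at what energy, as the bicyclic compound `C[C@]1(C=O)C[C@H:7]2[CH:8]=[CH:2][C@@H:4]1[C:6](=O)[O:5]2` loses carbon dioxide?

Two bonds have to break, C4-C6 and C7-O5, and no bond forms between atoms that were apart. The step as drawn is `C[C@]1(C=O)C[C@H:7]2[CH:8]=[CH:2][C@@H:4]1[C:6](=O)[O:5]2>>O=[C:6]=[O:5].C[C@]1(C=O)C[CH:7]=[CH:8][CH:2]=[CH:4]1`. In the reactant, C6 carries a carbonyl oxygen and O5, and this O5-C6 unit bridges C4 and C7. C4 and C7 are also linked the other way round the molecule: C4 to C2, C2 to C8 by a double bond, and C8 to C7. C4 also bears the carbon with the methyl and formyl groups, and C7 bears the ring methylene. Neither the methyl nor the formyl group holds a bond that has to change. C6 and O5 leave in `O=[C:6]=[O:5]`, and the remainder is `C[C@@]1(C=O)[CH:4]=[CH:2][CH:8]=[CH:7]C1`. In the drawn products, C2-C8 drops to a single bond, C4-C2 and C8-C7 rise to double bonds, and O5-C6 rises to a double bond. The ring of the remaining molecule has six atoms.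

As drawn, from left to right, this step is a retro-Diels-Alder loss of carbon dioxide from the bicyclic adduct of a 2-pyrone and an alkene. The path runs in one stage. Here the level is B3LYP-D3(BJ)/def2-SVP in the gas phase, energies are told in electronic energy and a barrier is measured from the minimum at the reactant end of the path, save where something else is named. Bond orders are Wiberg bond orders in the IAO basis and charges are IAO charges.

The bonds to watch are C7-O5 and C4-C6. In the calculation, once 23% of the stretch of the path in which the bonds change lies behind, the electronic energy at B3LYP-D3(BJ)/def2-SVP in the gas phase has come to 20.4 kcal/mol above the minimum at the reactant end of the path; C4-C6 measures 1.57 Å (bond order 0.87), C7-O5 measures 1.90 Å (0.62).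

Where does the transition state lie? The transition state lies at 52% of the stretch of the path in which the bonds change. The calculation puts the climb to this saddle point at a 30.4 kcal/mol barrier at B3LYP-D3(BJ)/def2-SVP in the gas phase, in electronic energy, above the minimum at the reactant end of the path. Alongside it stands a 37.3 kcal/mol barrier at ωB97M-V/def2-TZVP//B3LYP-D3(BJ)/def2-SVP in the gas phase, in electronic energy, above the minimum at the reactant end of the path.

Is that position early, central or late by the bond orders of C4-C6 and C7-O5? Early or late is judged here by the bond orders: on average the two breaking bonds have come 54% of their way at the transition state (early under 40%, late over 60%), which makes it central; the place on the way, in per cent of the stretch, is a second measure.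

Do C7-O5 and C4-C6 change together or one after the other? Along the path C4-C6 lags behind C7-O5. How do the two bonds stand at the transition state? At the transition state, C7-O5 is further along than C4-C6. And at which places on the stretch does each of them reach the midpoint of its change? C7-O5 has made half of its change by 38% of the stretch of the path in which the bonds change, and C4-C6 has made half of its change by 60% of that stretch.

On the product side of the transition state, C4-C6 and C7-O5 remain the bonds to read. Once 100% of the stretch of the path in which the bonds change lies behind, the electronic energy at B3LYP-D3(BJ)/def2-SVP in the gas phase has come to 9.8 kcal/mol above the minimum at the reactant end of the path; C4-C6 measures 2.38 Å (bond order 0.08), C7-O5 measures 2.54 Å (0.02). The path goes on beyond the point at 100% of that stretch: the energy there is still 17.9 kcal/mol above the minimum at the product end of the path. The calculation gives a -8.1 kcal/mol reaction energy at B3LYP-D3(BJ)/def2-SVP in the gas phase, in electronic energy, between the minima at the two ends of the path.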